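Which groups sit on the reacting atoms as drawn? The step is `C[N-:7][N+:9]#[C:6]C(F)(F)F.C/[CH:2]=[CH:4]/C=O>>C[N:7]1[N:9]=[C:6](C(F)(F)F)[C@@H:4](C=O)[C@@H:2]1C`.

On the left, the nitrile imine `C[N-:7][N+:9]#[C:6]C(F)(F)F` has a trifluoromethyl group on C6 and a methyl group on N7, with N9 between those two atoms. N7 carries the formal negative charge and N9 the formal positive one. The alkene `C/[CH:2]=[CH:4]/C=O` has a methyl group on C2 and a formyl group on C4, trans across the double bond.

The step drawn here, read from left to right, is a 1,3-dipolar cycloaddition of a nitrile imine to an alkene.

What stands on the right? The product `C[C@H:2]1[C@H:4](C=O)[C:6](C(F)(F)F)=[N:9][N:7]1C` is one neutral molecule with a five-membered ring of two nitrogen atoms and three carbon atoms. C2 and C4 are stereocentres in it, each with one hydrogen atom.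

Which bonds are new? Two: C6-C4 forms between the carbon bearing the trifluoromethyl group and the carbon bearing the formyl group, and N7-C2 forms between the methylated nitrogen and the carbon bearing the methyl group.

Which bonds are gone? C4-C2 drops to a single bond. C6-N9, a triple bond in the nitrile imine, is a double bond in the product. No connection between two atoms disappears in the drawing.

Only the level of the energy changes: the geometries are those of B3LYP-D3(BJ)/def2-SVP; the comparison is of electronic energies in the gas phase; reaction energies are differences between the separate, relaxed molecules of the two sides. From B3LYP/def2-SVP to B3LYP-D3(BJ)/def2-SVP this step's reaction energy goes from -57.8 kcal/mol to -66.1 kcal/mol, a shift of -8.3 kcal/mol. Among the 323 steps counted for this class, the shift has its median at -7.1 kcal/mol; -9.2 kcal/mol to -5.6 kcal/mol holds eight of ten; among those counted, this step lies inside that span. With a further step of this class in hand, take 7.1 kcal/mol off the value at B3LYP/def2-SVP, and the result estimates its reaction energy at B3LYP-D3(BJ)/def2-SVP, give or take 2.1 kcal/mol, that span's farthest reach from its median; the margin tells how well the one level can stand in for the other in this class, not how accurate either is. For this step the rule yields -57.8 kcal/mol less 7.1 kcal/mol, that is -64.9 kcal/mol; the value computed at B3LYP-D3(BJ)/def2-SVP is -66.1 kcal/mol; 1.2 kcal/mol apart, inside the margin.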